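`C/[C:6]([CH3:3])=[C:7](C)/[CH:2]=[N:5]/c1ccccc1`

A: Start with the groups. C6 carries two methyl groups, one of them C3, which holds H3. C7 carries a third methyl group and the imine carbon C2, and N5 carries a phenyl ring. The reaction as drawn is `C/[C:6]([CH3:3])=[C:7](C)/[CH:2]=[N:5]/c1ccccc1>>C[C:6](=[CH2:3])/[C:7](C)=[CH:2]\[NH:5]c1ccccc1`.

B: Which bonds change?

A: H3-N5 forms and H3-C3 breaks. C3-C6 and C7-C2 each rise to a double bond, while C6-C7 and C2-N5 each drop to a single bond.

The step drawn here, read from left to right, is a [1,5] sigmatropic shift of hydrogen from a methyl group, cis to the imine carbon and facing the lone pair of nitrogen, to the nitrogen of a 1-azadiene, giving a dienamine.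

B: What would one expect from these structures?

A: The forecaster reasoned that a hydrogen shift along an all-carbon chain would be slow. It expected nitrogen at the receiving end to help somewhat, because its lone pair and the polar carbon-nitrogen bond should assist the hydrogen in flight. The phenyl ring should spread the charge developing on nitrogen.

B: And the energy of the product?

A: The forecaster reasoned that the reactant would draw stability from its tetrasubstituted alkene and conjugated imine. It expected the product to pay for a terminal alkene and an enamine, since an enamine should lie above its imine tautomer. The extended conjugation should offset this only partly. The forecaster concluded that the step would be uphill.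

B: So how high is the barrier?

A: The setting, unless another is named: electronic energy, ωB97M-V/def2-TZVP//B3LYP-D3(BJ)/def2-SVP, the gas phase, with a barrier measured from the reactant at its lowest located minimum. The calculation gives a barrier of 28.0 kcal/mol at ωB97M-V/def2-TZVP//B3LYP-D3(BJ)/def2-SVP in the gas phase, in electronic energy, above the reactant at its lowest located minimum. The blind forecast of 33.0 kcal/mol for the barrier in electronic energy above the reactant at its lowest located minimum at ωB97M-V/def2-TZVP//B3LYP-D3(BJ)/def2-SVP in the gas phase proved 5.0 kcal/mol too high.

B: And from the minimum in which the path itself begins?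

A: There the climb comes out as a barrier of 28.0 kcal/mol at ωB97M-V/def2-TZVP//B3LYP-D3(BJ)/def2-SVP in the gas phase, in electronic energy, above the minimum at the reactant end of the path.

B: What do other levels say on the same structures?

A: Keeping the structures of the saddle point and of the minima on both sides as B3LYP-D3(BJ)/def2-SVP gave them, the barrier in electronic energy above the reactant at its lowest located minimum in the gas phase is 23.6 kcal/mol at B3LYP-D3(BJ)/def2-SVP, 27.6 kcal/mol at B3LYP-D3(BJ)/6-31G(d), 27.3 kcal/mol at M06-2X/6-311+G(d,p), 23.3 kcal/mol at PBE0-D3(BJ)/def2-TZVP and 28.0 kcal/mol at ωB97M-V/def2-TZVP.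

B: Set each against the level of the geometry.

A: To begin with, going from B3LYP-D3(BJ)/def2-SVP to B3LYP-D3(BJ)/6-31G(d)//B3LYP-D3(BJ)/def2-SVP, in electronic energy in the gas phase, raises the barrier, counted from the reactant at its lowest located minimum, by 4.0 kcal/mol. In the same comparison, going from B3LYP-D3(BJ)/def2-SVP to M06-2X/6-311+G(d,p)//B3LYP-D3(BJ)/def2-SVP, in electronic energy in the gas phase, raises the barrier, counted from the reactant at its lowest located minimum, by 3.7 kcal/mol. Finally, going from B3LYP-D3(BJ)/def2-SVP to PBE0-D3(BJ)/def2-TZVP//B3LYP-D3(BJ)/def2-SVP, in electronic energy in the gas phase, moves the barrier, counted from the reactant at its lowest located minimum, by 0.3 kcal/mol: the two values count as about the same.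

B: Where does the step lead?

A: The path closes with a reaction energy of 0.7 kcal/mol at ωB97M-V/def2-TZVP//B3LYP-D3(BJ)/def2-SVP in the gas phase, in electronic energy, between the minima at the two ends of the path. A second count gives a reaction energy of 0.7 kcal/mol at ωB97M-V/def2-TZVP//B3LYP-D3(BJ)/def2-SVP in the gas phase, in electronic energy, between the reactant and the product, each at its lowest located minimum. The calculation also has a reaction energy of 0.0 kcal/mol at B3LYP-D3(BJ)/def2-SVP in the gas phase, in electronic energy, between the minima at the two ends of the path. The blind forecast of 6.0 kcal/mol for the reaction energy in electronic energy between the reactant and the product, each at its lowest located minimum at ωB97M-V/def2-TZVP//B3LYP-D3(BJ)/def2-SVP in the gas phase proved 5.3 kcal/mol too high.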